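Start with the groups you can read off the drawing, `C[S:9][O:6][C@@H:7](c1ccccc1Cl)[C:1]#[CH:2]>>C[S@@:9]([CH:2]=[C:1]=[CH:7]c1ccccc1Cl)=[O:6]`: sulfur S9 carries a methyl group, and C7 carries a hydrogen and a phenyl ring with chlorine on the ring carbon next to the point of attachment. The step drawn here, read from left to right, is a [2,3]-sigmatropic rearrangement of a propargylic sulfenate to an allenyl sulfoxide. What is the molecule on the left? You have a chain of five reacting atoms: S9 is bonded to O6, O6 to C7, and C7 to C1, while C1 and C2 share a triple bond. C2 ends that chain with a hydrogen of its own. And the molecule on the right? S9 is now bonded to C2 and doubly bonded to O6, and C2, C1 and C7 make up the allenyl unit. Which bond is new? C2-S9 forms, and at the transition state the reacting atoms form a ring of five atoms. Which bond is gone? C7-O6 breaks. What else can you see in the drawing? C1-C7 rises to a double bond, and O6-S9 rises to a double bond. C2-C1 is drawn triple on the left and double on the right. The left side marks a configuration at C7, and the right side marks one at S9. The geometries come from B3LYP-D3(BJ)/def2-SVP and stay the same at both levels; by reaction energy is meant the difference between the reactant and the product, each at its lowest located minimum; the comparison is of electronic energies in the gas phase. This step's reaction energy reads -4.8 kcal/mol at M06-2X/def2-TZVP and -6.5 kcal/mol at ωB97M-V/def2-TZVP; the shift is -1.7 kcal/mol. For this class (138 counted steps), shifts run from -3.4 kcal/mol to -1.9 kcal/mol in eight cases of ten, with a median of -2.6 kcal/mol; among those counted, this step lies over that span. For a further step in this class, take 2.6 kcal/mol off the value at M06-2X/def2-TZVP, and the result estimates that step's reaction energy at ωB97M-V/def2-TZVP; 0.8 kcal/mol is the margin, as far as that span reaches from the median; such a margin covers the move from one level to the other and says nothing of the error left at the second. Worked on this step, -4.8 kcal/mol less 2.6 kcal/mol makes -7.4 kcal/mol, against -6.5 kcal/mol at ωB97M-V/def2-TZVP, 0.9 kcal/mol away, outside the margin; the rule aside, 1.7 kcal/mol separates the value at M06-2X/def2-TZVP from the value at ωB97M-V/def2-TZVP.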